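`C[C@@H:3]([CH:5]=O)/[C:8](N)=[CH:9]/N`

Look at the bonds, because that is where any step begins. C3-C9 forms, C8-C5 forms, and C3-C5 breaks. The drawn double bond C8-C9 drops to a single bond. Here is the whole change with its labels: `C[C@@H:3]([CH:5]=O)/[C:8](N)=[CH:9]/N>>C[C@@H:3]1[C@@H:9](N)[C@:8]1(N)[CH:5]=O`.

What do the drawings tell you? In the reactant `C[C@@H:3]([CH:5]=O)/[C:8](N)=[CH:9]/N` the aldehyde carbon C5 hangs on C3, the carbon that also bears the methyl group. Beside C3 stands C8, which carries one amino group, and C8 is doubly bonded to C9, which carries the other. In the product `C[C@@H:3]1[C@@H:9](N)[C@:8]1(N)[CH:5]=O` the aldehyde group stands on C8, and C3, C8 and C9 are joined in a three-membered ring. At the saddle point the reacting atoms C3, C5, C8 and C9 form a ring of four atoms.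

Where do the geometries come from? The saddle point and the minima on both sides of it were optimised at B3LYP-D3(BJ)/def2-SVP, and every other level you will meet is a single point on those geometries. Before any energy, fix the convention: unless something else is named, an energy here is an electronic energy at B3LYP-D3(BJ)/def2-SVP in the gas phase, and a barrier is counted from the minimum at the reactant end of the path.

Now the questions for you. How high is the barrier of this step? And what does a change of level do to that number? Take the shifts one level at a time, starting with the neighbour of the geometry's own level. In the calculation, in electronic energy in the gas phase, the change from B3LYP-D3(BJ)/def2-SVP to B3LYP/def2-SVP//B3LYP-D3(BJ)/def2-SVP moves the barrier, counted from the minimum at the reactant end of the path, by 0.3 kcal/mol, which counts as about the same. Next in line, in electronic energy in the gas phase, the change from B3LYP-D3(BJ)/def2-SVP to M06-2X/def2-TZVP//B3LYP-D3(BJ)/def2-SVP moves the barrier, counted from the minimum at the reactant end of the path, by 0.8 kcal/mol, which counts as about the same. For the remaining level, in electronic energy in the gas phase, the change from B3LYP-D3(BJ)/def2-SVP to ωB97M-V/def2-TZVP//B3LYP-D3(BJ)/def2-SVP moves the barrier, counted from the minimum at the reactant end of the path, by 0.2 kcal/mol, which counts as about the same.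

And the barriers themselves, in that order of levels? On the geometries optimised at B3LYP-D3(BJ)/def2-SVP, the saddle point's and those of the minima on both sides, the barrier in electronic energy above the minimum at the reactant end of the path in the gas phase comes to 61.9 kcal/mol at B3LYP-D3(BJ)/def2-SVP, 61.6 kcal/mol at B3LYP/def2-SVP, 61.1 kcal/mol at M06-2X/def2-TZVP and 61.7 kcal/mol at ωB97M-V/def2-TZVP.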